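Which groups sit at the reacting atoms of `COC[C:2](C)=[O+:5][BH3-:9]>>COC[C@H:2](C)[O:5][BH2:9]`? C2 bears a methyl group and a methoxymethyl group and is doubly bonded to O5, which carries a formal positive charge. O5 is bonded to B9, which holds three hydrogens, H9 among them, and a formal negative charge.

As drawn, from left to right, this step is a hydride shift from boron to carbon in the Lewis adduct of a borane and a carbonyl compound.

Which bonds change? H9-C2 forms and B9-H9 breaks, as H9 passes from B9 to C2. C2-O5 drops to a single bond.

What does the product look like? In `COC[C@H:2](C)[O:5][BH2:9]`, C2 carries four different substituents: the former H9, the methyl group, the methoxymethyl group and O5. It is drawn as a stereocentre of one configuration. B9 is left with two hydrogens, and neither B9 nor O5 has a formal charge.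

The structures are the gas-phase ones throughout, and a solvent model is laid on them in single-point calculations; every barrier is taken from the reactant at its lowest located minimum; barriers are told in electronic energy, at B3LYP-D3(BJ)/def2-SVP. This step has a barrier of 19.2 kcal/mol in a conductor-like polarizable continuum model of acetonitrile and one of 19.6 kcal/mol in the SMD (solvation model based on density) continuum model of acetonitrile, and the shift is +0.4 kcal/mol. Across the 257 steps counted in this class, the barrier shifts by a median of +0.6 kcal/mol, in eight of ten steps by +0.3 kcal/mol to +0.8 kcal/mol; this step, itself counted, lies within that span. Where a further step of this class comes in, its barrier in the conductor-like model of acetonitrile plus 0.6 kcal/mol stands for the one in the SMD model of acetonitrile, the margin being 0.3 kcal/mol (so far does the span reach from its median); such a margin leaves each model's own error aside. This step's barrier by the rule is 19.2 kcal/mol plus 0.6 kcal/mol, which is 19.8 kcal/mol; in the SMD model of acetonitrile the calculation finds 19.6 kcal/mol, and that leaves 0.2 kcal/mol, inside the margin; with nothing added the gap would be 0.4 kcal/mol.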